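`C/[CH:3]=[CH:6]/[CH2:7][B-:4](F)(F)[N+:2](C(F)F)=[CH2:5]`

Notes to self: this step has C3-C5 to make and C7-B4 to break, and here it is as drawn: `C/[CH:3]=[CH:6]/[CH2:7][B-:4](F)(F)[N+:2](C(F)F)=[CH2:5]>>C[C@@H:3]([CH2:5][N:2](C(F)F)[B:4](F)F)[CH:6]=[CH2:7]`.

As drawn, from left to right, this step is a transfer of the allyl group from boron to the imine carbon within the adduct of an allylborane with an imine, over a ring of six, giving an aminoborane.

Left side: one molecule, `[CH2:5]=[N+:2](C(F)F)[B-:4](F)(F)[CH2:7]/[CH:6]=[CH:3]/C`, neutral overall, with a formal plus on N2 and a formal minus on B4. The difluoromethyl group stands on N2, the two fluorines stand on B4, and a methyl group stands on C3. C5 is a methylene end, double-bonded to N2. C7 is a methylene carbon, held to B4 and to C6. The double bond between C3 and C6 is drawn E.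

Right side: again one molecule, `[CH2:7]=[CH:6][C@@H:3](C)[CH2:5][N:2]([B:4](F)F)C(F)F`, with no formal charges anywhere. C3-C5 is the new bond, and it ties the methyl-bearing carbon to the former methylene end. C7-B4 breaks, which leaves B4 with no carbon on it. C3-C6 drops to a single bond. C6-C7 rises to a double bond, which makes C7 the methylene end of a terminal alkene. N2-C5 drops to a single bond. C3 is a stereocentre on this side, drawn as one configuration, and it carries the methyl group, C5 and the new alkene.

The class is one in which one molecule becomes another; the two reaction energies told here are taken between the reactant and the product, each at its lowest located minimum, as the product side's energy less the reactant side's; geometries, harmonic frequencies and energies are all computed at B3LYP-D3(BJ)/def2-SVP in the gas phase.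

In electronic energy the reaction energy is -32.3 kcal/mol, with zero-point energy -29.9 kcal/mol: this step's correction comes to +2.4 kcal/mol.

Every vibration keeps some energy even at absolute zero, its zero-point energy, and the correction is the change of that energy; the number of molecules stays the same, so no free motion is traded for vibration: the correction comes from vibrations that have grown stiffer or softer.

Leaving the class aside and counting all 17,607 computed steps in which one molecule becomes another, none larger than 26 non-hydrogen atoms, the correction has a median of 0.0 kcal/mol, and four in five lie between -0.9 kcal/mol and +1.9 kcal/mol; for any such step of a class not counted here the rule by the count of molecules lets the electronic reaction energy stand as the estimate; margin 1.9 kcal/mol.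

In this class by itself 192 steps are counted: a median correction of +1.8 kcal/mol, with four in five from +1.5 kcal/mol to +2.1 kcal/mol; the step told here stands over that range.

To estimate the reaction energy with zero-point energy of a further step of this class, add 1.8 kcal/mol to its electronic reaction energy and allow a margin of 0.3 kcal/mol, that range's farthest reach from its median, which covers at least four in five of the counted steps; such a margin covers the correction alone and says nothing of how accurate either reaction energy is.

This step by the count of molecules: -32.3 kcal/mol unchanged, against -29.9 kcal/mol from the calculation, a gap of 2.4 kcal/mol, outside the count's margin of 1.9 kcal/mol.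

With the class known, -32.3 kcal/mol plus 1.8 kcal/mol comes to -30.5 kcal/mol, which leaves 0.6 kcal/mol to the computed -29.9 kcal/mol, outside the class's margin of 0.3 kcal/mol; on this step the class's rule is the closer of the two.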